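`c1ccc([C:5]#[N+:4][CH2-:3])cc1.c1coc([C:1]#[N:8])n1`

A phenyl ring sits on C5 and an oxazole ring on C1 in the step as drawn: `c1ccc([C:5]#[N+:4][CH2-:3])cc1.c1coc([C:1]#[N:8])n1>>c1ccc([C:5]2=[N:4][CH2:3][N:8]=[C:1]2c2ncco2)cc1`. As drawn, from left to right, this step is a 1,3-dipolar cycloaddition of a nitrile ylide to a nitrile.

The left side holds two separate molecules. One is a chain of three heavy atoms hanging off the phenyl ring: C5, then N4, then C3. C5 is tied to N4 by a triple bond, N4 bears the formal plus charge, and C3 is a methylene end with the formal minus charge. The other molecule is built on a five-membered ring with one oxygen and one nitrogen in it. The ring carbon between those two atoms bears the cyano group, where C1 is tied to N8 by a triple bond. N8 is a bare end, bonded to C1 alone.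

The right side is one neutral molecule. Two new bonds make it: C5-C1 forms and C3-N8 forms. A new five-membered ring closes, with three carbons and two nitrogens, running C5, N4, C3, N8, C1 and back to C5. No bond is broken outright. C1-N8 drops to a double bond. The triple bond between N4 and the phenyl-bearing carbon is also drawn double on this side. The two carbons that bear the phenyl and oxazole rings are now neighbours in the new ring, and the methylene carbon has a nitrogen on each side.

Reaction energies are differences between the separate, relaxed molecules of the two sides; all energies are electronic energies in the gas phase; both levels are run on one set of geometries, from B3LYP-D3(BJ)/def2-SVP. From M06-2X/def2-TZVP to ωB97M-V/def2-TZVP this step's reaction energy goes from -63.6 kcal/mol to -67.6 kcal/mol; that is a shift of -4.0 kcal/mol. In this class, with 39 steps counted, the shift has its median at -3.8 kcal/mol; -4.1 kcal/mol to -3.3 kcal/mol holds eight of ten; this step, one of those counted, lies inside that span. Given a further step of the class, the class's rule gives that step's reaction energy at ωB97M-V/def2-TZVP as the one at M06-2X/def2-TZVP less 3.8 kcal/mol, give or take 0.5 kcal/mol (how far that span reaches from its median); the margin tells how well the one level can stand in for the other in this class, not how accurate either is. This step by the rule: -63.6 kcal/mol less 3.8 kcal/mol comes to -67.4 kcal/mol, where ωB97M-V/def2-TZVP gives -67.6 kcal/mol; the two values lie 0.2 kcal/mol apart, inside the margin.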